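`CC(=O)OC[C:5]1=[C:3](C(F)(F)F)[N:9](C)[C:4](=[O:6])[C:8]1=O`

Two bonds have to break, N9-C4 and C4-C8, and none has to form, in the reaction `CC(=O)OC[C:5]1=[C:3](C(F)(F)F)[N:9](C)[C:4](=[O:6])[C:8]1=O>>CC(=O)OC[C:5](/[C:3](C(F)(F)F)=[N:9]/C)=[C:8]=O.[C-:4]#[O+:6]`.

As drawn, from left to right, this step is a loss of carbon monoxide from a pyrrole-2,3-dione to an imidoylketene.

The reactant is built on a five-membered ring of four carbon atoms and one nitrogen atom. In that ring, N9 carries a methyl group and is bonded to C3 and to the carbonyl carbon C4, whose oxygen is O6. C4 is bonded to C8, a second carbonyl carbon, and C8 is bonded to C5. C5 and C3 are joined by the ring's carbon-carbon double bond. C3 carries the trifluoromethyl group, and C5 carries an acetoxymethyl group, a methylene linked through oxygen to an acetyl group. C4 is the atom shared by the two breaking bonds, and it ends up with O6 in carbon monoxide, drawn with a triple bond C4-O6, a negative formal charge on C4 and a positive one on O6. The other product is an open chain. N9-C3 rises to a double bond, which makes an imine. C8-C5 rises to a double bond, which makes a ketene with C8 bonded to its oxygen and to C5 alone. C5-C3 drops to a single bond.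

Measured from the reactant at its lowest located minimum, the two barriers share one level, B3LYP-D3(BJ)/def2-SVP in the gas phase, which also gave geometries and harmonic frequencies; in this class one molecule passes through the saddle point. The zero-point energy is the vibrational energy left at absolute zero; the saddle point's share less the starting point's is added to the electronic barrier. This step's barrier is 48.6 kcal/mol in electronic energy and 45.3 kcal/mol with zero-point energy: a correction of -3.3 kcal/mol. 220 of this class's steps give a median correction of -3.5 kcal/mol; their middle four fifths span -3.7 kcal/mol to -3.2 kcal/mol; the step told here lies inside that range. To estimate a further step of this class, take 3.5 kcal/mol off its electronic barrier and expect to be within 0.3 kcal/mol, as for at least four in five counted steps. What the median correction gives here, 45.1 kcal/mol, misses the computed 45.3 kcal/mol by 0.2 kcal/mol: inside the margin.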